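Student: What exactly is meant by "the barrier" of this step, and how high is it?

Tutor: Let us begin with the drawing: `COC(=O)[CH:1]=[N+:8]=[N-:3].FC(F)[C:5]#[CH:2]>>COC(=O)[C@@H:1]1[N:8]=[N:3][CH:2]=[C:5]1C(F)F`. C1 carries the ester group and one hydrogen, and it is joined to N8, which is joined to the end atom N3. C5 carries the difluoromethyl group and shares a triple bond with C2, which bears one hydrogen. Two bonds form, C1-C5 and N3-C2. The product is a ring of five atoms. In that ring the ester group and the difluoromethyl group sit on neighbouring carbons. As drawn, from left to right, this step is a 1,3-dipolar cycloaddition of a diazo compound to an alkyne.

The forecaster reasoned that the ester group would make the diazo compound sluggish but still reactive. It reasoned that the difluoromethyl group would help the diazo carbon attack C5. One would expect a barrier set by these two influences. The forecaster judged that the step should be strongly exothermic, since two pi bonds would be traded for two new sigma bonds.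

For the numbers we need one convention: unless something else is named, barriers are counted from the separated molecules and given in electronic energy, in the gas phase, at ωB97M-V/def2-TZVP//B3LYP-D3(BJ)/def2-SVP. The calculation arrives at a barrier of 16.0 kcal/mol above the separated molecules, in electronic energy at ωB97M-V/def2-TZVP//B3LYP-D3(BJ)/def2-SVP in the gas phase. As for the height of this climb, the blind forecast of 18.0 kcal/mol for the barrier in electronic energy above the separated molecules at ωB97M-V/def2-TZVP//B3LYP-D3(BJ)/def2-SVP in the gas phase lies 2.0 kcal/mol over the calculated value and counts as a hit.

Now change the kind of energy, one move at a time. Zero-point energy comes next, with a barrier of 16.9 kcal/mol above the separated molecules, in electronic energy with zero-point energy at ωB97M-V/def2-TZVP//B3LYP-D3(BJ)/def2-SVP in the gas phase. Enthalpy gives a barrier of 16.5 kcal/mol above the separated molecules, in enthalpy at ωB97M-V/def2-TZVP//B3LYP-D3(BJ)/def2-SVP in the gas phase. Free energy opens with a barrier of 29.2 kcal/mol above the separated molecules, in free energy (harmonic, 1 atm) at ωB97M-V/def2-TZVP//B3LYP-D3(BJ)/def2-SVP in the gas phase.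

The treatment of low modes after Grimme gives each vibration an entropy between that of a harmonic oscillator and that of a free rotor, closer to the rotor the softer the vibration, while zero-point energy and enthalpy stay harmonic. With that treatment the count reaches a barrier of 30.2 kcal/mol above the separated molecules, in free energy (low modes after Grimme, 1 atm) at ωB97M-V/def2-TZVP//B3LYP-D3(BJ)/def2-SVP in the gas phase. Changing the standard state gives a barrier of 28.3 kcal/mol above the separated molecules, in free energy (low modes after Grimme, 1 M) at ωB97M-V/def2-TZVP//B3LYP-D3(BJ)/def2-SVP in the gas phase. Its harmonic partner is a barrier of 27.4 kcal/mol above the separated molecules, in free energy (harmonic, 1 M) at ωB97M-V/def2-TZVP//B3LYP-D3(BJ)/def2-SVP in the gas phase.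

The count can also start somewhere else, at the complex of the two partners, the minimum at the reactant end of the path. Counted from there, the step shows a barrier of 21.6 kcal/mol above the complex of the two partners, in electronic energy at ωB97M-V/def2-TZVP//B3LYP-D3(BJ)/def2-SVP in the gas phase. That same complex also serves as the zero for a barrier of 23.1 kcal/mol above the complex of the two partners, in free energy (low modes after Grimme, 1 M) at ωB97M-V/def2-TZVP//B3LYP-D3(BJ)/def2-SVP in the gas phase.

Where does the step lead? The path ends with a -46.6 kcal/mol reaction energy between the minima at the two ends of the path, in electronic energy at ωB97M-V/def2-TZVP//B3LYP-D3(BJ)/def2-SVP in the gas phase. The same two minima show a -42.4 kcal/mol reaction energy between the minima at the two ends of the path, in electronic energy at B3LYP-D3(BJ)/def2-SVP in the gas phase. The relaxed molecules show a -52.2 kcal/mol reaction energy between the separate, relaxed molecules of the two sides, in electronic energy at ωB97M-V/def2-TZVP//B3LYP-D3(BJ)/def2-SVP in the gas phase. The blind forecast of -44.0 kcal/mol for the reaction energy in electronic energy between the separate, relaxed molecules of the two sides at ωB97M-V/def2-TZVP//B3LYP-D3(BJ)/def2-SVP in the gas phase lies 8.2 kcal/mol over the calculated value.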